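What could the forecaster see? It was given the structures, the bonds that change, the level and the medium, and no number of the calculation. The reaction as drawn is `c1cn(cc1)-c1c(/[CH:6]=[N:10]/c2ccc(F)cc2)cccc1.C1[C@@H]([C:9](=O)[OH:3])[N:2]([C:4]2=[CH:11]CCCC2)CC1>>c1ccn(c1)-c1c(cccc1)[C@H:6]([NH:10]c1ccc(cc1)F)[C@H:11]1CCCC/[C:4]1=[N+:2]1/[C@@H](CCC1)[C:9](=O)[O-:3]`.

The change drawn is an addition of a proline enamine to an imine.

What do the structures themselves settle? In the reactants N10 is double-bonded to C6, and N10 bears a para-fluorophenyl group. C6 bears an aryl ring with a pyrrole ring in the ortho position. In the cyclohexanone proline enamine, N2 of the proline ring is bonded to C4, and C4 is double-bonded to C11 in the six-membered ring. O3 of the acid group carries H3. On the way to the product as drawn, C6-C11 forms, N10-H3 forms and H3-O3 breaks. N10-C6 and C4-C11 each drop to a single bond, and N2-C4 becomes a double bond. The product carries a positive formal charge on N2 and a negative one on O3.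

What the structures leave open is the cost and the shape of the saddle point. The forecaster expected C11 to attack C6 while the acid hands H3 to N10. The forecaster reasoned that separating charge would be the main cost in the gas phase. It thought the tethered carboxylate would keep the ion pair tight. It assumed that the proton transfer would spare N10 a bare anion. The forecaster judged that the para-fluorophenyl group would slightly reduce the basicity of N10 and make the imine a little more electrophilic. The ortho-pyrrolyl group was thought to twist its ring and raise the barrier a little. The forming C6-C11 bond should be advanced but long at the transition state. The forecaster reasoned that N10 would become strongly basic as the carbon-carbon bond develops. The proton should therefore lie close to N10, and H3 should remain shared with O3.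

Which numbers can test this?

Both geometries and energies come from a neural network potential named OrbMol v2.

The measure is gas-phase electronic energy, from the complex of the two partners.

How high is the climb? The computation shows a 14.6 kcal/mol barrier. The blind guess of 13.0 kcal/mol for the barrier lies 1.6 kcal/mol under the calculated value. The barrier is counted from a single conformer and arrangement of the partners, and a lower one is not ruled out.

And what does the whole step yield in energy? The two sides differ by a -5.3 kcal/mol reaction energy from one end of the path to the other.

Next comes the new carbon-carbon bond. The saddle point has C6-C11 of length 2.35 Å at the saddle point. The guess of 2.05 Å for C6-C11 is 0.30 Å shorter than the calculated value. In the product the same pair of atoms stands at a C6-C11 distance of 1.57 Å at the product end.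

Lengths alone leave the neighbouring bonds unanswered, so a second measure is needed. Here, the bond orders are Wiberg values, from GFN2-xTB. The saddle point carries a bond order of 0.26 for C6-C11 at the saddle point. What of the enamine atoms? There the saddle point has a bond order of 1.44 for C4-C11 and a bond order of 1.33 for N2-C4. For the imine and the acid group it has a bond order of 1.41 for N10-C6 and a bond order of 1.42 for O3-C9.

Where, then, is H3? The reactant has H3-O3 of length 0.98 Å at the path's start, and the saddle point has H3-O3 of length 1.67 Å in the transition state. Its bond orders at the transition state are a bond order of 0.08 for H3-O3 and a bond order of 0.81 for N10-H3. The product has an N10-H3 length of 1.02 Å at the path's product end. The last distance to ask for belongs to the saddle point, which shows N10-H3 of length 1.05 Å at the transition state. The guess of 1.20 Å for N10-H3 is 0.15 Å longer than the calculated value. The potential aims to copy ωB97M-V/def2-TZVPD. A shift fitted to DFT on related steps lowered the energy of the saddle point by three tenths of a kcal/mol. Zero-point energy is not part of the electronic energies, and a hydrogen moves in this step.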